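`[CH2:7]=[O+:2][O-:8].COc1ccccc1[CH:1]=[CH2:5]>>COc1ccccc1[C@@H:1]1[O:8][O:2][CH2:7][CH2:5]1`

`[CH2:7]=[O+:2][O-:8].C1CC1[CH:1]=[CH2:5]>>C1CC1[C@H:1]1[O:8][O:2][CH2:7][CH2:5]1`

The pair shown is made of two reactions of a single class: from left to right as drawn, a 1,3-dipolar cycloaddition of a carbonyl oxide to an alkene each time.

One group is swapped between these two drawings: the substituent on C1 of the alkene is a 2-methoxyphenyl group in the 2-methoxyphenyl member and a cyclopropyl group in the cyclopropyl member. On the left-hand side of each reaction stand two molecules. One is the carbonyl oxide, with C7 double-bonded to O2, and O2 carrying a positive charge and joined to O8, which carries a negative one. The other is the alkene, with C1 double-bonded to the terminal carbon C5. On the right-hand side stands one molecule, a five-membered ring of C1, O8, O2, C7 and C5, with both formal charges gone. In both members the right-hand side has two bonds that the left-hand side lacks, C7-C5 and O8-C1. C7-O2 drops to a single bond, and C5-C1 drops to a single bond. The changed group sits directly on C1, an atom whose bonds change: on the alkene carbon at the left, on the ring carbon bonded to O8 at the right. In the 2-methoxyphenyl member a benzene ring is attached to C1, and its methoxy group stands on the neighbouring ring carbon. In the cyclopropyl member a three-membered ring is attached to C1 through one of its carbons.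

Lower means more negative or less positive, and a lower member is named only where the two differ by more than 1.0 kcal/mol; right-hand side less left-hand side, taken between the separate, relaxed molecules of the two sides: that is either member's reaction energy; the level B3LYP-D3(BJ)/def2-SVP and electronic energy are common to the four reaction energies; the four numbers rest on the structures optimised in the gas phase.

For the reaction energy in the gas phase the calculation returns -67.7 kcal/mol for the 2-methoxyphenyl member and -69.2 kcal/mol for the cyclopropyl member; the cyclopropyl member's reaction energy is the lower of the two, by 1.5 kcal/mol.

The reaction energies in a conductor-like polarizable continuum model of acetonitrile are -62.7 kcal/mol (the 2-methoxyphenyl member) and -64.1 kcal/mol (the cyclopropyl member); the cyclopropyl member's reaction energy is the lower of the two, by 1.4 kcal/mol.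

The difference, the cyclopropyl member's reaction energy less the 2-methoxyphenyl member's, is what a formal exchange would cost or give: the cyclopropyl member's reaction forwards together with the 2-methoxyphenyl member's backwards.

Between the gas phase and the conductor-like model of acetonitrile the shifts in reaction energy are +5.0 kcal/mol for the 2-methoxyphenyl member, +5.1 kcal/mol for the cyclopropyl member: the difference goes from -1.5 kcal/mol to -1.4 kcal/mol, a change of 0.1 kcal/mol.

For 196 pairs from 175 reactions of the class, the median shift of a reaction energy is 4.6 kcal/mol in size, the median change of a difference 0.6 kcal/mol; eight in ten differences change by 1.1 kcal/mol or less; a lower member can be named in the gas phase in 136 pairs: in the conductor-like model of acetonitrile the same member is lower in 127, the other in none, and the call is too close in 9; that count includes this pair.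

For a pair of the class that was not counted, the difference in the gas phase serves as the estimate in the conductor-like model of acetonitrile, to within 1.1 kcal/mol eight times out of ten; the lower member stays the lower in 127 of 136 pairs that can be ranked; for a single reaction energy the median shift is 4.6 kcal/mol, two times the difference's 0.6 kcal/mol or more; whether the continuum model is right in itself, these counts do not say.

For this pair the rule is off by 0.1 kcal/mol, a miss within the 1.1 kcal/mol that covers eight pairs in ten; the cyclopropyl member stays the lower member, in the gas phase and in the conductor-like model of acetonitrile.

How often such an estimate holds was counted on some computed cases of the class; for further cases it may hold less often.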